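What does one group on a six-membered ring, propanoyl in place of propyl, do to the barrier for losing carbon dioxide? You have two reactions to compare. The propanoyl member runs `CCC(=O)[C:1]1=[C:6](OC)[CH2:9][C:4](=O)[O:7][CH2:2]1>>CCC(=O)[C:1]([C:6](OC)=[CH2:9])=[CH2:2].O=[C:4]=[O:7]`, and the propyl member runs `CCC[C:1]1=[C:6](OC)[CH2:9][C:4](=O)[O:7][CH2:2]1>>CCC[C:1]([C:6](OC)=[CH2:9])=[CH2:2].O=[C:4]=[O:7]`.

Walk round the ring with me. C1 carries the varied group and is double-bonded to C6, which carries the methoxy group. C6 is joined to the methylene carbon C9, C9 to the carbonyl carbon C4, C4 to the ring oxygen O7, O7 to the methylene carbon C2, and C2 back to C1. Which bonds must break? C9-C4 and C2-O7. C4 departs with O7 as carbon dioxide, with C4-O7 rising to a double bond, and the other fragment is a diene, where C1-C2 and C9-C6 rise to double bonds and C6-C1 drops to a single bond.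

Where does the group stand, then? It sits on C1, an atom that neither breaking bond touches. C1 is bonded to C2, one end of C2-O7. C6 stands between C1 and C9, one end of C9-C4. So you have open questions. Does the group change the barrier? Does it reach C2-O7, C9-C4, both or neither?

Begin with the energy. What follows is electronic energy at ωB97M-V/def2-TZVP on geometries from B3LYP-D3(BJ)/def2-SVP in the gas phase wherever nothing else is named, with each barrier counted from the reactant at its lowest located minimum. For the barrier, going from the propyl member to the propanoyl member raises the barrier in electronic energy above the reactant at its lowest located minimum at ωB97M-V/def2-TZVP//B3LYP-D3(BJ)/def2-SVP in the gas phase by 4.1 kcal/mol, from 33.6 kcal/mol to 37.7 kcal/mol.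

Now look at the two transition states, side by side. The bond orders are of Wiberg's kind, in the IAO basis, at B3LYP-D3(BJ)/def2-SVP. Start with the bond at C2, right beside C1. In the calculation, the share of its change in bond order that C2-O7 has made at the transition state of the propyl member, 70%, and that at the transition state of the propanoyl member, 74%, are about the same. And across C6? There, the share of its change in bond order that C9-C4 has made at the transition state of the propyl member, 23%, is smaller than that at the transition state of the propanoyl member, 31%. Which bond is further along within each member? At the transition state of the propyl member, C2-O7 is further along than C9-C4, and C2-O7 is further along than C9-C4 at the transition state of the propanoyl member.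

How evenly do the two bonds change? The synchronicity at the transition state of the propyl member, 0.50, is smaller than that at the transition state of the propanoyl member, 0.59. On average the two breaking bonds stand at 47% of their change in bond order at the transition state of the propyl member, and on average the two breaking bonds stand at 52% of their change in bond order at the transition state of the propanoyl member. And the position along the path? The transition state is central in both members.

Where does the step end, with the diene and carbon dioxide apart? The reaction energy in electronic energy between the separate, relaxed molecules of the two sides at ωB97M-V/def2-TZVP//B3LYP-D3(BJ)/def2-SVP in the gas phase for the propyl member, -0.8 kcal/mol, is lower than that for the propanoyl member, 2.7 kcal/mol.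

And the barriers with the method used for the geometries? The barrier in electronic energy above the reactant at its lowest located minimum at B3LYP-D3(BJ)/def2-SVP in the gas phase for the propanoyl member, 34.1 kcal/mol, is higher than that for the propyl member, 29.4 kcal/mol.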